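The heavy atoms of the bonds to be made and broken carry their labels in the drawing: `C[C-:2]([N+:5](C1CC1)=[CH2:9])[CH:1]=[C:10](C)[CH3:4]>>C/[C:2]([N:5](C1CC1)[CH3:9])=[CH:1]/[C:10](C)=[CH2:4]`.

The step drawn here, read from left to right, is a [1,6] shift of hydrogen from a methyl group, cis to the dipole on the far carbon of the vinyl group, to the methylene end of a vinyl azomethine ylide, giving an N-methyl-1-aminodiene.

H4-C9 is the new bond and H4-C4 is the one lost, as H4 passes from C4 to C9. The reactant is a neutral molecule with two formal charges: N5 bears the plus charge and C2 the minus charge. N5 is bonded to C2, to a cyclopropyl group and, by a double bond, to C9, a methylene carbon with two hydrogens. C2 carries a methyl group and is joined by a single bond to C1, which has one hydrogen. C1 is double-bonded to C10, which bears two methyl groups, one of them being C4 with H4 on it. In the product, C9 has three hydrogens and is a methyl group on N5, and N5-C9 drops to a single bond. C1-C2 rises to a double bond, C10-C1 drops to a single bond, and C4-C10 rises to a double bond, making C4 a methylene end with two hydrogens. The double bonds C1-C2 and C4-C10 are linked through C10-C1, which gives a diene with N5 on C2 at one end of it. The product has no formal charges.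

The two levels differ in how the energy is computed, not in the structures: the geometries are those of B3LYP-D3(BJ)/def2-SVP; each reaction energy is taken between the reactant and the product, each at its lowest located minimum; all energies are electronic energies in the gas phase.

This step's reaction energy is -22.6 kcal/mol at B3LYP-D3(BJ)/def2-SVP and -27.5 kcal/mol at ωB97M-V/def2-TZVP; the shift is -4.9 kcal/mol.

In this class, with 127 steps counted, shifts run from -5.7 kcal/mol to -3.3 kcal/mol in eight cases of ten, with a median of -4.5 kcal/mol; this step is among those counted and lies inside that span.

On a further step of the class, its reaction energy at B3LYP-D3(BJ)/def2-SVP less 4.5 kcal/mol stands for the one at ωB97M-V/def2-TZVP, usually to within 1.2 kcal/mol (how far that span reaches from its median); what the margin covers is the shift's spread among the counted steps, not the error of either level.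

Applied to this step, the rule turns -22.6 kcal/mol into -27.1 kcal/mol (less 4.5 kcal/mol); the calculation at ωB97M-V/def2-TZVP has -27.5 kcal/mol, a gap of 0.4 kcal/mol, inside the margin; without the median shift the two values lie 4.9 kcal/mol apart.

How often such an estimate holds was counted on some computed cases of the class; for further cases it may hold less often.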